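In `FC(F)[C:5]#[N+:8][S-:2].C[C:9](C)=[N:3]C(F)(F)F>>C[C:9]1(C)[S:2][N:8]=[C:5](C(F)F)[N:3]1C(F)(F)F`, C5-N3 and S2-C9 have to be made, but what has to be broken to make room for them, and what does each molecule look like on either side?

The step drawn here, read from left to right, is a 1,3-dipolar cycloaddition of a nitrile sulfide to an imine.

Take the two new bonds. C5-N3 joins the nitrile carbon of one partner to the imine nitrogen of the other. S2-C9 joins the terminal sulfur of the nitrile sulfide to the imine carbon. Neither partner loses an atom, and nothing in the drawing is broken outright: what gives way is one link of a multiple bond on each side. C5-N8, a triple bond in the reactant, is drawn as a double bond in the product, and N3-C9 drops to a single bond.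

Now the molecules. The nitrile sulfide `FC(F)[C:5]#[N+:8][S-:2]` is a chain of C5, N8 and S2, with a formal positive charge on N8 and a formal negative charge on S2, and C5 bears a difluoromethyl group. The imine `C[C:9](C)=[N:3]C(F)(F)F` has two methyl groups on C9 and a trifluoromethyl group on N3. The product `C[C:9]1(C)[S:2][N:8]=[C:5](C(F)F)[N:3]1C(F)(F)F` carries formal charge on neither N8 nor S2, and its five-membered ring runs C9, S2, N8, C5, N3 and back to C9.

The geometries come from B3LYP-D3(BJ)/def2-SVP and stay the same at both levels; the comparison is of electronic energies in the gas phase; reaction energies are differences between the separate, relaxed molecules of the two sides. At M06-2X/def2-TZVP this step's reaction energy is -43.1 kcal/mol; at ωB97M-V/def2-TZVP it is -47.5 kcal/mol: a shift of -4.4 kcal/mol. Over 69 counted steps of this class, shifts run from -5.3 kcal/mol to -3.7 kcal/mol in eight cases of ten, with a median of -4.5 kcal/mol; this step is among those counted and lies inside that span. With a further step of this class in hand, take 4.5 kcal/mol off the value at M06-2X/def2-TZVP, and the result estimates that step's reaction energy at ωB97M-V/def2-TZVP, usually to within 0.8 kcal/mol, as far as that span reaches from the median; what the margin covers is the shift's spread among the counted steps, not the error of either level. This step by the rule: -43.1 kcal/mol less 4.5 kcal/mol comes to -47.6 kcal/mol; the calculation at ωB97M-V/def2-TZVP has -47.5 kcal/mol; the two values lie 0.1 kcal/mol apart, inside the margin.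

How often such an estimate holds was counted on some computed cases of the class; for further cases it may hold less often.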